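Question: in `C/[CH:3]=[C:8](\C)[CH:5]=O>>C[C:3]#[C:8]C.O=[CH2:5]`, which has come furthest at the transition state, the bond between the alkene carbon and its hydrogen, the bond between the other alkene carbon and the formyl carbon, or the new bond from the formyl carbon to that hydrogen?

Answer: the reactant `C/[CH:3]=[C:8](\C)[CH:5]=O` is an unsaturated aldehyde with a methyl group on each alkene carbon. The products are the alkyne `C[C:3]#[C:8]C` and formaldehyde, `O=[CH2:5]`. C5-H3 forms, C3-H3 breaks and C8-C5 breaks, and the reacting atoms close a ring of four atoms at the transition state. For the two product molecules, at the product end of the path the product molecules lie side by side in one complex.

The Wiberg bond orders (IAO basis, at B3LYP-D3(BJ)/def2-SVP) of the bonds that change, each at the reactant end of the path, at the transition state and at the product end: C5-H3 0.00, 0.64, 0.91; C3-H3 0.94, 0.19, 0.00; C8-C5 1.05, 0.67, 0.02; C8-C3 1.78, 2.05, 2.77. The bond C3-H3 joins the alkene carbon remote from the formyl group to its only hydrogen, and C8-C5 ties the formyl carbon to the alkene: at the transition state C3-H3, which breaks, has gone through 80% of its change in bond order, the most among the bonds that form or break, and C8-C5, which breaks, through 37%, the least. Over the bonds that form or break (C5-H3, C3-H3 and C8-C5), and not over those that only change their order, the synchronicity at the transition state comes to 0.80; at 1 all of them would have gone through the same share of their change in bond order.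

In e, and once more in the order reactant end of the path, transition state, product end, the named atoms bear these IAO charges, at B3LYP-D3(BJ)/def2-SVP: H3 0.13, 0.04, 0.09; C3 -0.09, 0.06, -0.07; C8 -0.04, -0.02, -0.05; C5 0.24, 0.14, 0.15. C3 is the alkene carbon that bears a methyl group and H3 and becomes an alkyne carbon; at the transition state C3 is more positive than at the reactant end of the path, by 0.15 e, and than at the product end, by 0.13 e. Reactant end of the path, transition state, product end: in that order, the sum of the Wiberg orders of the changing bonds that end at one atom: C3 (C3-H3 and C8-C3): 2.72, 2.24, 2.77, the transition state's the lowest of the three. Lowest at the transition state, by 0.10 or more against both ends, in 84, neither lowest nor highest by that much in 15, highest in 1: that is how the sum of the orders of an atom's changing bonds stands in every 100 labelled carbon and hydrogen atoms, in the steps computed for this set as this one was, that have two or more such bonds and are more positive at the transition state than at either end of the path; C3 is among the 84 with the lowest sum at the transition state. For the release of formaldehyde from the alkene carbon C8 the calculation gives a barrier of 93.1 kcal/mol in electronic energy above the minimum at the reactant end of the path at ωB97M-V/def2-TZVP//B3LYP-D3(BJ)/def2-SVP in the gas phase.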